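`CO[C:6](=[CH2:8])[O:5][CH2:7]/[CH:2]=[CH:3]/OC(C)C`

Before any number is quoted, what has to happen to the atoms? C8-C3 forms and O5-C7 breaks. Around these two events the drawn structures shift their double bonds: C6-O5 rises to a double bond, C7-C2 rises to a double bond, C8-C6 drops to a single bond, C2-C3 drops to a single bond. The whole step is `CO[C:6](=[CH2:8])[O:5][CH2:7]/[CH:2]=[CH:3]/OC(C)C>>CO[C:6]([CH2:8][C@H:3](OC(C)C)[CH:2]=[CH2:7])=[O:5]`. The reactant `[CH2:8]=[C:6](OC)[O:5][CH2:7]/[CH:2]=[CH:3]/OC(C)C` carries a methoxy group on C6 and an isopropoxy group on C3; the product `[CH2:7]=[CH:2][C@H:3]([CH2:8][C:6](=[O:5])OC)OC(C)C` is a methyl ester with a vinyl group on the carbon that bears the isopropoxy group. The reacting atoms C8, C6, O5, C7, C2 and C3 form a ring of six atoms at the transition state, and its shape is a chair.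

How high does the molecule have to climb to reach that chair? And is there one answer to that question, or one answer per method? A figure without its conditions tells nothing, so the conditions are fixed at the outset: the level is ωB97M-V/def2-TZVP//B3LYP-D3(BJ)/def2-SVP in the gas phase and the energies are given in electronic energy, unless something else is named; a barrier is counted from the reactant at its lowest located minimum.

Under that convention the saddle point stands at a 24.2 kcal/mol barrier in electronic energy above the reactant at its lowest located minimum at ωB97M-V/def2-TZVP//B3LYP-D3(BJ)/def2-SVP in the gas phase.

What does the same set of geometries give when the energy is evaluated by other methods? Side by side, with the saddle point and the minima on both sides kept as optimised at B3LYP-D3(BJ)/def2-SVP, the barrier in electronic energy above the reactant at its lowest located minimum in the gas phase comes to 19.0 kcal/mol at B3LYP-D3(BJ)/def2-SVP, 24.9 kcal/mol at M06-2X/6-311+G(d,p), 25.5 kcal/mol at M06-2X/def2-TZVP, 24.1 kcal/mol at ωB97X-D/def2-TZVP and 24.2 kcal/mol at ωB97M-V/def2-TZVP.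

How large is each step away from the method that produced the geometries? For one functional, going from B3LYP-D3(BJ)/def2-SVP to M06-2X/6-311+G(d,p)//B3LYP-D3(BJ)/def2-SVP, in electronic energy in the gas phase, raises the barrier, counted from the reactant at its lowest located minimum, by 5.9 kcal/mol. With the other basis set on that functional, going from B3LYP-D3(BJ)/def2-SVP to M06-2X/def2-TZVP//B3LYP-D3(BJ)/def2-SVP, in electronic energy in the gas phase, raises the barrier, counted from the reactant at its lowest located minimum, by 6.6 kcal/mol. For the remaining comparison, going from B3LYP-D3(BJ)/def2-SVP to ωB97X-D/def2-TZVP//B3LYP-D3(BJ)/def2-SVP, in electronic energy in the gas phase, raises the barrier, counted from the reactant at its lowest located minimum, by 5.1 kcal/mol.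

All of this was for the isolated molecule. What does a surrounding medium do to the climb? Two media are at hand, each described by two continuum models. For acetonitrile in one model, going from the gas phase to a conductor-like polarizable continuum model of acetonitrile at B3LYP-D3(BJ)/def2-SVP, in electronic energy, lowers the barrier, counted from the reactant at its lowest located minimum, by 1.5 kcal/mol. In the second model of that medium, going from the gas phase to the SMD (solvation model based on density) continuum model of acetonitrile at B3LYP-D3(BJ)/def2-SVP, in electronic energy, lowers the barrier, counted from the reactant at its lowest located minimum, by 1.1 kcal/mol. What about toluene? There, going from the gas phase to a conductor-like polarizable continuum model of toluene at B3LYP-D3(BJ)/def2-SVP, in electronic energy, moves the barrier, counted from the reactant at its lowest located minimum, by 0.8 kcal/mol, which counts as about the same. And finally, going from the gas phase to the SMD (solvation model based on density) continuum model of toluene at B3LYP-D3(BJ)/def2-SVP, in electronic energy, moves the barrier, counted from the reactant at its lowest located minimum, by 0.6 kcal/mol, which counts as about the same.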